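`C[CH:7]([C:3](=O)O)/[CH:6]=[N:2]/O`

C7 carries a methyl group, one hydrogen and a carboxyl group, and it stands next to C6, the carbon of an oxime whose nitrogen N2 bears a hydroxyl group: `C[CH:7]([C:3](=O)O)/[CH:6]=[N:2]/O>>C/[CH:7]=[CH:6]\[N:2](O)[C:3](=O)O`. Steps of two public data sets, computed anew, with the same pattern of forming, breaking and order-changing bonds between the same elements make up its class. The reactant is a small carboxylic acid with the oxime on the carbon next to the carboxyl carbon C3: C7 joins C3, C6 and the methyl carbon, and C6 bears one hydrogen beside its double bond to N2. The oxime is drawn with the hydroxyl group on N2 trans to C7 across that double bond. The reacting atoms are C3, N2, C6 and C7. In the step the carboxyl group is transferred from C7 to N2: the C7-C3 bond breaks and a new C3-N2 bond forms. C3 keeps both its oxygens, the carbonyl oxygen and the hydroxyl oxygen, and N2 keeps its own hydroxyl group. The C7-C6 bond rises to a double bond, and the C6-N2 bond drops to a single bond. The chain of the methyl carbon, C7 and C6 stays unbroken, N2 stays on C6, and the hydrogens on C7 and C6 stay where they are drawn. At the saddle point the reacting atoms form a ring of four atoms. The product is a carbamic acid: N2 now bears C3, C6 and the hydroxyl group, and the new carbon-carbon double bond is drawn with the methyl group and N2 cis across it.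

Counted from the minimum at the reactant end of the path: electronic energies, gas phase, geometries from B3LYP-D3(BJ)/def2-SVP throughout. This step's barrier reads 68.1 kcal/mol at B3LYP/def2-SVP and 67.5 kcal/mol at B3LYP-D3(BJ)/def2-SVP, a move by -0.6 kcal/mol. Over 282 steps of the class, computed alike, that change has a median of -0.1 kcal/mol; its middle eight tenths run from -0.8 kcal/mol to +0.5 kcal/mol: this step lies inside that span. A small median move, -0.1 kcal/mol: what counts on a next step of this class computed alike is the allowance, 0.7 kcal/mol around the barrier at B3LYP/def2-SVP with the median added: it held in eight of ten or more of these steps. This step's own sum, 68.0 kcal/mol, misses its barrier at B3LYP-D3(BJ)/def2-SVP by 0.5 kcal/mol: within the allowance; with nothing added the two barriers lie 0.6 kcal/mol apart; this step is one of the 282 steps counted.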